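As drawn, `COC(=O)[CH:9]=[N+:6]=[N-:4].COC[CH:1]=[S:3]>>COC[C@H:1]1[N:4]=[N:6][C@@H:9](C(=O)OC)[S:3]1` has a methyl ester group and one hydrogen on C9 of `COC(=O)[CH:9]=[N+:6]=[N-:4]`, and a methoxymethyl group and one hydrogen on C1 of `COC[CH:1]=[S:3]`. The step drawn here, read from left to right, is a 1,3-dipolar cycloaddition of a diazo compound to a thiocarbonyl group. In the diazo compound, C9 is double-bonded to N6, which carries the formal positive charge, and N6 is double-bonded to the terminal N4, which carries the formal negative charge. In the thiocarbonyl partner, C1 is double-bonded to S3. The two molecules join crosswise: the new bond C9-S3 forms between the carbon of the diazo compound and the sulfur, and the new bond N4-C1 forms between the terminal nitrogen and the thiocarbonyl carbon. C9-N6 drops to a single bond, and S3-C1 drops to a single bond. The new five-membered ring of the product carries no formal charge; in it C9 holds the ester group and C1 the methoxymethyl group, each beside S3 and each now a stereocentre with one hydrogen. In the steps of this class two molecules meet at the saddle point; either barrier is a height above the separated molecules; energies, harmonic frequencies and geometries are from B3LYP-D3(BJ)/def2-SVP, gas phase. Zero-point energy is what a molecule's vibrations keep at absolute zero; a barrier takes in its change from starting point to saddle point. With zero-point energy the barrier of this step reads 4.7 kcal/mol, in electronic energy 3.4 kcal/mol: they differ by the correction, +1.3 kcal/mol. Four in five of 47 counted steps of the class show a correction from +1.0 kcal/mol to +1.9 kcal/mol, median +1.4 kcal/mol; this step's correction lies inside that range. Expect a further step's barrier with zero-point energy to be its electronic barrier plus 1.4 kcal/mol, with a margin of 0.5 kcal/mol, as in at least four of five counted steps of the class. The rule's answer for this step is 4.8 kcal/mol, the calculated barrier 4.7 kcal/mol; they part by 0.1 kcal/mol: inside the margin.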